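All right, we stand at the left of the board, at the reactant end of the path, and we write down the whole step as drawn: `CC[C:9]#[N+:7][N-:3]/[CH:6]=[CH:5]/C>>CC[C:9]1=[N:7][N:3]=[CH:6][C@H:5]1C`. We read the open chain from the ethyl end. C9 carries the ethyl group and has a triple bond to N7. N7 carries a formal positive charge and is joined to N3, and N3 carries a formal negative charge. N3 is joined to C6, C6 has a double bond to C5, and C5 carries the methyl group. Each of C6 and C5 also carries one hydrogen.

Now we walk over to the right of the board. C9 and C5, the two outer atoms of the stretch C9, N7, N3, C6, C5, are joined there, so a ring closes. The product is a ring of five atoms that holds two nitrogens side by side. C9-C5 is the new bond, and the drawing shows no bond that breaks. C9-N7 goes from a triple bond to a double bond. N3-C6 rises to a double bond. C6-C5 drops to a single bond. N7 and N3 carry no formal charge on the right, and C5 has become a stereocentre with four different neighbours.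

The step drawn here, read from left to right, is a 1,5-electrocyclisation of an N-vinyl nitrile imine.

We need two conventions on the board for what comes next. Unless something else is named, an energy here is an electronic energy at B3LYP-D3(BJ)/def2-SVP in the gas phase and a barrier is counted from the minimum at the reactant end of the path. Bond orders are Wiberg bond orders in the IAO basis. The path has a single stage.

Now we follow the new bond along the path, and the atoms to watch are C9 and C5. 24% into the stretch of the path in which the bonds change, the electronic energy at B3LYP-D3(BJ)/def2-SVP in the gas phase stands at 17.4 kcal/mol above the minimum at the reactant end of the path; C9-C5 is 2.47 Å long (bond order 0.27). Where does the transition state lie? The transition state comes at 30% of the stretch of the path in which the bonds change. How high does it stand? The climb comes out as a barrier of 17.7 kcal/mol at B3LYP-D3(BJ)/def2-SVP in the gas phase, in electronic energy, above the minimum at the reactant end of the path, and the second figure for that same climb is a barrier of 14.0 kcal/mol at ωB97M-V/def2-TZVP//B3LYP-D3(BJ)/def2-SVP in the gas phase, in electronic energy, above the minimum at the reactant end of the path. How far has the bond change come at that saddle point? Judged by how far the bond change has come at the transition state, 26% (under 40% early, over 60% late), the transition state is early; the per cent of the stretch says where it lies on the way, which is another measure.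

At what point of the path does C9-C5 reach the middle of its change? C9-C5 has made half of its change by 49% of the stretch of the path in which the bonds change. We keep watching C9-C5 at that point. 49% into the stretch of the path in which the bonds change, the electronic energy at B3LYP-D3(BJ)/def2-SVP in the gas phase stands at 14.3 kcal/mol above the minimum at the reactant end of the path; C9-C5 is 2.18 Å long (bond order 0.55). From the point at 49% of that stretch the energy has 50.2 kcal/mol yet to fall to the minimum at the product end of the path. The calculation gives a -35.9 kcal/mol reaction energy at B3LYP-D3(BJ)/def2-SVP in the gas phase, in electronic energy, between the minima at the two ends of the path. With the geometries unchanged, a better level, ωB97M-V/def2-TZVP, gives this step a reaction energy of -48.1 kcal/mol.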